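For the step `C[C:4](=O)[O:6]/[CH:5]=[N:2]/c1cccc(C(F)(F)F)c1>>C[C:4](=O)[N:2](c1cccc(C(F)(F)F)c1)[CH:5]=[O:6]`, which bonds change between the labelled atoms, and what barrier does the step have?

The step drawn here, read from left to right, is a Mumm rearrangement.

The bond to be made is N2-C4 and the bond to be broken is O6-C4. Two further bonds change their order in the same step: C5-O6 rises to a double bond, and C5-N2 drops to a single bond.

The reactant holds the four reacting atoms in an open chain: C4, O6, C5, N2. C4 is the carbonyl carbon of an acetyl group, so it bears a methyl group and a doubly bonded oxygen that carries no label, and its third bond goes to O6. O6 is a bridging oxygen with single bonds to C4 and C5. C5 bears one hydrogen, and its double bond goes to N2. N2 has two neighbours in the reactant, C5 and an aryl ring, and that ring is a benzene ring with a trifluoromethyl group meta to N2. The reactant thus has one carbonyl group, at C4, and one carbon-nitrogen double bond, C5-N2.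

The new bond N2-C4 joins the two ends of the chain. The methyl group and the unlabelled oxygen stay on C4, the hydrogen stays on C5, and the aryl ring stays on N2. The product is an isomer of the reactant, an imide: N2 now bears three carbon substituents, namely the acetyl carbon C4, the formyl carbon C5 and the aryl ring, and O6 is the carbonyl oxygen of the formyl group.

Electronic energies in the gas phase, barriers from the reactant at its lowest located minimum; both levels on geometries from B3LYP-D3(BJ)/def2-SVP. At B3LYP-D3(BJ)/def2-SVP this step's barrier is 22.4 kcal/mol, at B3LYP-D3(BJ)/def2-TZVP 22.1 kcal/mol: a move by -0.3 kcal/mol. Over 39 steps of the class, computed alike, that change has a median of 0.0 kcal/mol; its middle eight tenths run from -0.5 kcal/mol to +0.5 kcal/mol: this step lies inside that span. Between B3LYP-D3(BJ)/def2-SVP and B3LYP-D3(BJ)/def2-TZVP the class's median move is small, 0.0 kcal/mol: on a next step of this class computed alike it is the allowance that counts: 0.5 kcal/mol around the barrier at B3LYP-D3(BJ)/def2-SVP with the median added, as in eight of ten or more of these steps. For this step too the sum came within the allowance: 22.4 kcal/mol, 0.3 kcal/mol from its barrier at B3LYP-D3(BJ)/def2-TZVP.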